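Notes to self on `C=[CH:8]/[CH:6]=[C:2](\C)N>>C=[C:8]1[CH2:6][C:2]1(C)N`. Reading the reactant `C=[CH:8]/[CH:6]=[C:2](\C)N` as drawn: C8 is an inner carbon of the diene, bearing H8 and double-bonded to the terminal methylene group. C6 is its neighbour and carries one hydrogen of its own. C2 sits next to C6, joined to it by a double bond, and holds a methyl group and an amino group. In the product `C=[C:8]1[CH2:6][C:2]1(C)N`, C8, C6 and C2 make a three-membered ring, the methylene group stays double-bonded to C8, and C2 has become a saturated carbon with the methyl and amino groups on it.

What has to change between the two drawings? C8-H8 breaks and C6-H8 forms, so H8 sits on the neighbouring carbon in the product. C2-C8 forms, which closes the ring. C2-C6 drops to a single bond. The reacting atoms H8, C8, C6 and C2 make up a ring of four atoms at the transition state.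

What would one say from the structures alone? The forecaster reasoned that the reactant has two conjugated double bonds with the amino group feeding into them, and that the product gives this up for a small ring. It reasoned that moving a hydrogen between adjacent carbons should be costly in itself, and that the ring closure should add to the cost. The forecaster thought the amino and methyl groups on C2 could help a little as C2-C8 forms, but it judged that they could not make up for the rest. The barrier was therefore expected to be very high. The forecaster assumed a product-like transition state, so it pictured H8 close to C6 with the bond to C8 stretched further. It concluded that the forming bond to H8 would be further along in bond order than the breaking one.

Now the saddle point geometry. The calculation gives C6-H8 at 1.20 Å and C2-C8 at 2.52 Å and C8-H8 at 1.49 Å at the transition state. On the forming bond to hydrogen: the forecast of 1.30 Å for C6-H8 was 0.10 Å too long, which counts as a hit. On the breaking one: the forecast of 1.40 Å for C8-H8 was 0.09 Å too short, which counts as a hit.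

How far has each bond come? For the bookkeeping, bond orders are Wiberg bond orders in the IAO basis and charges are IAO charges, at B3LYP-D3(BJ)/def2-SVP on the data set's geometries. For the two bonds to hydrogen, C6-H8 stands at 62% of its change in bond order at the transition state, and C8-H8 stands at 72% of its change in bond order. On these two bonds: the blind forecast that C6-H8 would be further along than C8-H8 at the transition state has the numbers leaning against it: they put C8-H8 ahead, though not by enough on every measure for a firm call. The ring-closing bond is the next thing to look at: C2-C8 stands at 15% of its change in bond order at the transition state. Set against the hydrogen shift, at the transition state, C6-H8 is further along than C2-C8, and at the transition state, C8-H8 is further along than C2-C8. The calculation also gives a bond order of 1.26 for C2-C6 at the transition state. As one overall figure it gives a synchronicity of 0.65 at the transition state, and the saddle point is central.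

Where does the charge sit in this picture? The calculation puts a charge of -0.37 e on C8 at the transition state and a charge of 0.21 e on C2, the two carbons that are joined in the product.

Energies come next. Convention for these notes: the level is B3LYP-D3/TZVP in the gas phase and the energies are given in electronic energy, unless something else is named; a barrier is counted from the reactant as the data set optimised it on its own. The energies are the RGD1 data set's own, at B3LYP-D3/TZVP; the set assigned the saddle point to this reaction with a trained classifier and reports no path followed from it at a DFT level; bond orders and charges are ours, at B3LYP-D3(BJ)/def2-SVP on the data set's geometries. The climb comes out as a 94.6 kcal/mol barrier in electronic energy at B3LYP-D3/TZVP in the gas phase (above the reactant as the data set optimised it on its own). On the barrier: the blind forecast of 74.0 kcal/mol for the barrier in electronic energy at B3LYP-D3/TZVP in the gas phase (above the reactant as the data set optimised it on its own) was 20.6 kcal/mol too low. Comparing the two sides, the calculation gives a 28.3 kcal/mol reaction energy in electronic energy at B3LYP-D3/TZVP in the gas phase (between the molecules of the two sides, each as the data set optimised it on its own). For the way back from the methylenecyclopropane it gives a reverse barrier of 66.3 kcal/mol in electronic energy at B3LYP-D3/TZVP in the gas phase (above the product as the data set optimised it on its own).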